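`C/[N+:9]([O-:8])=[CH:5]/C1CC1.COC[C:3]#[C:1]C`

Start with the ring of five atoms in which the bonds change at the transition state: O8, N9 and C5 from one molecule, C1 and C3 from the other. Here is the reaction as drawn, and I want you to keep the labels in front of you: `C/[N+:9]([O-:8])=[CH:5]/C1CC1.COC[C:3]#[C:1]C>>COC[C:3]1=[C:1](C)[C@@H:5](C2CC2)[N:9](C)[O:8]1`. The step drawn here, read from left to right, is a 1,3-dipolar cycloaddition of a nitrone to an alkyne.

Now read the left-hand side with me. In the first molecule N9 carries a positive formal charge, and O8, attached to it, carries a negative one. N9 also holds a methyl group and a double bond to C5, and C5 bears a hydrogen and a cyclopropyl ring. In the second molecule a triple bond joins C1 and C3. C1 bears a methyl group, and C3 bears a methylene group that leads on to a methoxy group.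

Turn to the right-hand side and you can see what the drawing demands. Two bonds form, C5-C1 and O8-C3, and these close the ring. C5-N9 drops to a single bond. C1-C3, a triple bond on the left, is a double bond on the right. Both formal charges are gone, and N9 keeps its methyl group. C5 now has four different groups around it: hydrogen, the cyclopropyl ring, N9 and C1. The methoxy side chain stays on C3, which is now bonded to O8.

You have the map of the bonds, and two conventions apply to all that comes next. The setting, unless another is named: electronic energy, B3LYP-D3(BJ)/def2-SVP, the gas phase, with a barrier measured from the complex of the two partners. By bond order is meant the Wiberg bond order in the IAO basis.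

Keep your eye on two pairs of atoms, C5 with C1 and O8 with C3. 3% into the stretch of the path in which the bonds change, the electronic energy at B3LYP-D3(BJ)/def2-SVP in the gas phase stands at 8.8 kcal/mol above the complex of the two partners; C5-C1 is 2.68 Å long (bond order 0.06), O8-C3 is 2.46 Å long (0.07).

Where does the transition state lie? The transition state is reached at 40% of the stretch of the path in which the bonds change. How far have the two new bonds come at that point? At the transition state the two forming bonds stand, on average, at 32% of their change in bond order; under 40% counts as early and over 60% as late, so it is early; the per cent of the stretch measures something else, the place on the way. And how high does it stand? The climb comes out as a 17.3 kcal/mol barrier above the complex of the two partners, in electronic energy at B3LYP-D3(BJ)/def2-SVP in the gas phase. The calculation also gives a 19.9 kcal/mol barrier above the complex of the two partners, in electronic energy at ωB97M-V/def2-TZVP//B3LYP-D3(BJ)/def2-SVP in the gas phase. Along the path the bonds change in one stage.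

Stay with C5-C1 and O8-C3, and go on past the transition state. 74% into the stretch of the path in which the bonds change, the electronic energy at B3LYP-D3(BJ)/def2-SVP in the gas phase stands at 1.5 kcal/mol below the complex of the two partners; C5-C1 is 1.75 Å long (bond order 0.81), O8-C3 is 1.77 Å long (0.72). The point at 74% of that stretch is not the path's end: its energy stands 38.4 kcal/mol above the minimum at the product end of the path. The step as drawn has a reaction energy of -39.9 kcal/mol between the minima at the two ends of the path, in electronic energy at B3LYP-D3(BJ)/def2-SVP in the gas phase.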